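In `C[C:6](C)=[N+:3]=[N-:7].C/[CH:9]=[CH:2]/C=O>>C[C:6]1(C)[N:3]=[N:7][C@@H:9](C)[C@@H:2]1C=O`, the bonds to be made are C6-C2 and N7-C9, and the double bonds C6-N3 and C2-C9 each drop to a single bond. As drawn, from left to right, this step is a 1,3-dipolar cycloaddition of a diazo compound to an alkene. The diazo compound `C[C:6](C)=[N+:3]=[N-:7]` is a chain of three reacting atoms, C6, N3 and N7. C6 carries two methyl groups and is doubly bonded to N3, the central atom, which bears a formal positive charge. N7 is the terminal atom, bears a formal negative charge and is bonded to N3 alone. The partner `C/[CH:9]=[CH:2]/C=O` is an unsaturated aldehyde with four carbon atoms. Its two reacting atoms are the alkene carbons C9 and C2, each of which carries one hydrogen. C9 also bears a methyl group, and C2 bears the aldehyde group; these two groups are drawn trans across C2-C9. The three-atom chain adds across this alkene with a definite pairing of ends: the dimethyl-substituted carbon C6 joins C2, the carbon that bears the aldehyde group, and the terminal nitrogen N7 joins C9, the carbon that bears the methyl group. The aldehyde group itself takes no part in the bond changes as drawn. The product `C[C@@H:9]1[N:7]=[N:3][C:6](C)(C)[C@H:2]1C=O` is a neutral molecule with a new five-membered ring of C6, N3, N7, C9 and C2, in which the two nitrogen atoms remain joined by a double bond. C6 now bears its two methyl groups within the ring, and C9 and C2 are stereocentres, drawn with defined configurations. The geometries come from B3LYP-D3(BJ)/def2-SVP; the barriers, electronic energies in the gas phase, count from the separated molecules. From M06-2X/def2-TZVP to ωB97M-V/def2-TZVP this step's barrier goes from 9.6 kcal/mol to 8.3 kcal/mol: by -1.3 kcal/mol. Of its class 633 steps are computed alike: for them that move has a median of -1.5 kcal/mol, and eight of ten lie between -2.0 kcal/mol and -0.9 kcal/mol: this step lies inside that span. What to allow for on a next step of this class computed alike: 0.6 kcal/mol around the barrier at M06-2X/def2-TZVP with the class's median added, as in eight of ten or more of these steps. On this step itself 9.6 kcal/mol with the median added gives 8.1 kcal/mol, 0.2 kcal/mol from the 8.3 kcal/mol at ωB97M-V/def2-TZVP: within that allowance.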